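The problem as it is set. Given the step `[H]/[N:4]=[N+:7](\[CH2-:8])[CH3:2]>>[H]/[N:4]=[N:7]\[CH2:8][CH3:2]`, how high is the barrier, and where does the saddle point stand between the two sides? The convention for the answer: unless something else is named, an energy here is an electronic energy at B3LYP-D3/TZVP in the gas phase, and a barrier is counted from the reactant as the data set optimised it on its own. The energies are the RGD1 data set's own, at B3LYP-D3/TZVP; the set assigned the saddle point to this reaction with a trained classifier and reports no path followed from it at a DFT level; bond orders and charges are ours, at B3LYP-D3(BJ)/def2-SVP on the data set's geometries.

I read the structures. In the reactant, N7 carries the formal positive charge. It is doubly bonded to N4 and holds two carbons, the methyl carbon C2 and the methylene carbon C8 with the formal negative charge. In the product, N7 is neutral and holds C8 alone, and C2 sits on C8 as the end of an ethyl group. I commit to the bookkeeping. C2-N7 breaks. C8-C2 forms. The methyl group changes its partner from the nitrogen to the neighbouring carbon.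

What kind of transition state? The three reacting atoms are C2, N7 and C8. N7 and C8 are bonded on both sides, so these atoms make a ring of three.

Now the height. The forecaster reasoned that the loss of the two formal charges and the exchange of a carbon-nitrogen bond for a carbon-carbon bond should give a strong driving force. It reasoned that the bridging arrangement of the methyl carbon would keep the barrier from vanishing. The forecaster thought that the neighbouring nitrogen-nitrogen double bond would help to spread the developing charge, and that the carbanion would act as a strong internal nucleophile. It therefore expected a barrier below that of a usual shift in an ammonium ylide.

For this case the calculation gives a barrier of 59.3 kcal/mol in electronic energy at B3LYP-D3/TZVP in the gas phase (above the reactant as the data set optimised it on its own). On the height, the blind forecast of 24.0 kcal/mol for the barrier in electronic energy at B3LYP-D3/TZVP in the gas phase (above the reactant as the data set optimised it on its own) came out 35.3 kcal/mol too low.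

Next I ask for the balance between the two sides. The calculation gives a reaction energy of -16.1 kcal/mol in electronic energy at B3LYP-D3/TZVP in the gas phase (between the molecules of the two sides, each as the data set optimised it on its own). For the way back it gives a 75.4 kcal/mol reverse barrier in electronic energy at B3LYP-D3/TZVP in the gas phase (above the product as the data set optimised it on its own).

Now the geometry. The forecaster reasoned that a much more stable product should put the transition state near the reactant. It expected the breaking bond to be only moderately stretched, and it expected the forming bond to be still long.

The calculated saddle point shows lengths of 2.19 Å for C8-C2 and 1.96 Å for C2-N7 at the transition state. On the forming bond, the forecast of 2.05 Å for C8-C2 came out 0.14 Å too short, which counts as a hit. On the breaking bond, the forecast of 1.90 Å for C2-N7 came out 0.06 Å too short, which counts as a hit.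

How far have the bonds changed? I need a scale for that: charges are IAO charges and bond orders are Wiberg bond orders in the IAO basis, at B3LYP-D3(BJ)/def2-SVP on the data set's geometries. The methyl carbon is held by C8-C2 with a bond order of 0.41 at the transition state and C2-N7 with a bond order of 0.43. As shares of the change: C8-C2 stands at 40% of its change in bond order, and C2-N7 stands at 56% of its change in bond order. On the mean of these, the two forming and breaking bonds have made 48% of their change in bond order on average. The calculation also gives a synchronicity of 0.84 at the transition state.

The bond that stays, and its neighbour, still need a look. The calculation gives C8-N7 with a bond order of 1.37 at the transition state and N7-N4 with a bond order of 1.63.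

That leaves the position, and here the saddle point is central.

In short: a barrier of 59.3 kcal/mol in electronic energy at B3LYP-D3/TZVP in the gas phase (above the reactant as the data set optimised it on its own); a central transition state.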